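`C[C:8](=[O:6])/[CH:5]=[CH:4]\[O:1][C:2](=O)c1ccccc1F`

The question: what happens to the barrier for moving an acyl group from O1 to O6 when the 2-fluorophenyl group on C2 is exchanged for a 4-acetylphenyl group?

In the 2-fluorophenyl member, `C[C:8](=[O:6])/[CH:5]=[CH:4]\[O:1][C:2](=O)c1ccccc1F`, C2 is the ester carbonyl carbon and carries the aryl ring. O1 joins C2 to C4, C4 is double-bonded to C5, and C5 bears C8, a ketone carbon with a methyl group and the oxygen O6. The step as drawn is `C[C:8](=[O:6])/[CH:5]=[CH:4]\[O:1][C:2](=O)c1ccccc1F>>C/[C:8]([O:6][C:2](=O)c1ccccc1F)=[CH:5]/[CH:4]=[O:1]`. O6-C2 forms and O1-C2 breaks. C8-C5 rises to a double bond, as does C4-O1, while O6-C8 drops to a single bond, as does C5-C4.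

The 4-acetylphenyl member, `C[C:8](=[O:6])/[CH:5]=[CH:4]\[O:1][C:2](=O)c1ccc(C(C)=O)cc1`, has the same chain. The position that varies is therefore on C2 itself, the atom that gains one bond and loses another. The varied group is attached directly to this reacting atom, but its distinguishing substituent lies further off. The fluorine stands on the ring carbon next to the one bearing C2, and the acetyl group stands on the ring carbon opposite it.

The forecaster pictured C2 at the transition state as close to a tetrahedral centre. It reasoned that a more electrophilic C2 would help and that a stabilised, conjugated ester in the reactant would hurt. Both groups were expected to pull electrons from the ring. The forecaster thought the fluorine would act strongly and directly on C2. It also thought the fluorine would twist the ring out of conjugation with the ester and so raise the reactant, but it was probably mistaken about the twist, as a benzoate with a single ortho fluorine usually stays close to planar. The acetyl group was mistakenly expected to strengthen that conjugation and thereby cancel part of its own activating influence; as a π acceptor it competes with the ester and, if anything, weakens the conjugation. The forecaster concluded that the 2-fluorophenyl member would have the lower barrier and guessed a size for the gap.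

Unless something else is named, an energy here is an electronic energy at ωB97M-V/def2-TZVP on geometries from B3LYP-D3(BJ)/def2-SVP in the gas phase, and a barrier is counted from the reactant at its lowest located minimum. The blind forecast that the 2-fluorophenyl member would have the lower barrier holds: the barrier in electronic energy above the reactant at its lowest located minimum at ωB97M-V/def2-TZVP//B3LYP-D3(BJ)/def2-SVP in the gas phase for the 2-fluorophenyl member, 17.7 kcal/mol, is lower than that for the 4-acetylphenyl member, 20.0 kcal/mol. On the size of the gap, the blind forecast of 1.2 kcal/mol for the gap by which the 2-fluorophenyl member would lie below the other, both barriers taken in electronic energy above the reactant at its lowest located minimum at ωB97M-V/def2-TZVP//B3LYP-D3(BJ)/def2-SVP in the gas phase, came out 1.1 kcal/mol too small, which counts as a hit. Set side by side, the barrier in electronic energy above the reactant at its lowest located minimum at ωB97M-V/def2-TZVP//B3LYP-D3(BJ)/def2-SVP in the gas phase of the 2-fluorophenyl member lies 2.3 kcal/mol below that of the 4-acetylphenyl member.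

The varied group stands on C2. The bonds to examine at the transition state are therefore O6-C2 and O1-C2. In the optimised structures, O6-C2 at the transition state of the 2-fluorophenyl member, 1.72 Å, and O1-C2, 1.72 Å, are about the same. For the other member, O6-C2 at the transition state of the 4-acetylphenyl member, 1.75 Å, and O1-C2, 1.74 Å, are about the same.

The bond orders are of Wiberg's kind, in the IAO basis, at B3LYP-D3(BJ)/def2-SVP. On these bond orders, O1-C2 and O6-C2 are about equally far along at the transition state of the 2-fluorophenyl member. Along the path, the transition state is central in both members. Across the pair, the two members are about the same in the O6-C2 distance, the O1-C2 distance, the mean share of their change in bond order that the two forming and breaking bonds have made and the synchronicity, all at the transition state.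

The step ends at the product, `C/[C:8](=[CH:5]/[CH:4]=[O:1])[O:6][C:2](=O)c1ccccc1F` for the 2-fluorophenyl member and `CC(=O)c1ccc([C:2](=O)[O:6]/[C:8](C)=[CH:5]\[CH:4]=[O:1])cc1` for the 4-acetylphenyl member. In each, the acyl group sits on O6 and C4 carries the aldehyde oxygen O1. For these end points, the reaction energy in electronic energy between the separate, relaxed molecules of the two sides at ωB97M-V/def2-TZVP//B3LYP-D3(BJ)/def2-SVP in the gas phase for the 4-acetylphenyl member, 5.4 kcal/mol, is higher than that for the 2-fluorophenyl member, 2.9 kcal/mol.

On the geometries themselves, the barrier in electronic energy above the reactant at its lowest located minimum at B3LYP-D3(BJ)/def2-SVP in the gas phase for the 2-fluorophenyl member, 16.6 kcal/mol, is lower than that for the 4-acetylphenyl member, 18.9 kcal/mol.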